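`O=C1CC[N+:3](=[CH2:5])[N-:2]1.C1COC(C[C:6]#[CH:1])O1`

Which carbon of the triple bond ends up on the ring nitrogen N2, the one with the hydrogen or the one with the side chain?

Start with what you are given, and read it with me. Here is the first molecule, `O=C1CC[N+:3](=[CH2:5])[N-:2]1`. It is a five-membered ring with a carbonyl group and two neighbouring nitrogen atoms. N2 is bonded to the carbonyl carbon and carries the formal negative charge. N3 carries the formal positive charge and a double bond out of the ring to the methylene carbon C5. Where are the reacting ends of this molecule? They are N2 and C5, with N3 between them.

Now the second molecule, `C1COC(C[C:6]#[CH:1])O1`. It ends in a triple bond. C1 bears the hydrogen, and C6 bears a methylene group. That methylene group leads on to a carbon held in a five-membered ring with two oxygen atoms. Keep the labels straight from here on: C1 is the carbon with the hydrogen and C6 is the carbon with the side chain.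

Can you see the fork? C5 must bond to one end of the triple bond and N2 to the other, and there are two ways to pair them. Write both pairings down, as you will need them. In the substituted carbon at nitrogen path, `O=C1CC[N+:3](=[CH2:5])[N-:2]1.C1COC(C[C:6]#[CH:1])O1>>O=C1CC[N:3]2[CH2:5][CH:1]=[C:6](CC3OCCO3)[N:2]12`, C5-C1 forms and N2-C6 forms. In the substituted carbon at carbon path, `O=C1CC[N+:3](=[CH2:5])[N-:2]1.C1COC(C[C:6]#[CH:1])O1>>O=C1CC[N:3]2[CH2:5][C:6](CC3OCCO3)=[CH:1][N:2]12`, C5-C6 forms and N2-C1 forms. On either path C5-N3 drops to a single bond and the triple bond C1-C6 becomes a double bond. Count the atoms of the new ring: N2, N3, C5, C1 and C6. Now compare `O=C1CCN2CC=C(CC3OCCO3)N12` with `O=C1CCN2CC(CC3OCCO3)=CN12`. The side chain stands on the carbon bonded to nitrogen in the one, and on the carbon bonded to the methylene group in the other.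

Three things are open. How far have the new bonds come at each transition state? How high is each barrier? What sets the two transition states apart?

Take the bonds first. Bond orders are Wiberg bond orders in the IAO basis, at B3LYP-D3(BJ)/def2-SVP. Follow the substituted carbon at nitrogen path, which has C5-C1 at 2.09 Å and N2-C6 at 2.48 Å at the transition state of the substituted carbon at nitrogen path. How much bonding is that? C5-C1 has covered 38% of the way to its product bond order, and N2-C6 has covered 18% of the way to its product bond order. Now turn to the substituted carbon at carbon path, where the pairing is swapped and you find C5-C6 at 2.18 Å and N2-C1 at 2.23 Å at the transition state of the substituted carbon at carbon path. And the bonding there? C5-C6 has covered 34% of the way to its product bond order, and N2-C1 has covered 25% of the way to its product bond order.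

Now to the energies: the level is ωB97M-V/def2-TZVP//B3LYP-D3(BJ)/def2-SVP in the gas phase, the energies are given in electronic energy and a barrier is counted from the separated molecules, unless something else is named. How high does each path go? Going from the substituted carbon at nitrogen path to the substituted carbon at carbon path raises the barrier in electronic energy above the separated molecules at ωB97M-V/def2-TZVP//B3LYP-D3(BJ)/def2-SVP in the gas phase by 1.2 kcal/mol, from 7.7 kcal/mol to 8.9 kcal/mol. What does that gap leave you with? The substituted carbon at nitrogen path is favoured over the substituted carbon at carbon path, of the paths computed.

What sets the transition states apart? Begin with their place along the path. The transition state is early in both paths. Inside the substituted carbon at nitrogen path, which new bond has come further? At the transition state of the substituted carbon at nitrogen path, C5-C1 is further along than N2-C6.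

Look next at the two products. The reaction energy in electronic energy between the separate, relaxed molecules of the two sides at ωB97M-V/def2-TZVP//B3LYP-D3(BJ)/def2-SVP in the gas phase on the substituted carbon at carbon path, -59.9 kcal/mol, is higher than that on the substituted carbon at nitrogen path, -61.0 kcal/mol. Finally, set another pair of barriers beside the two you have, and note that the barrier in electronic energy above the separated molecules at B3LYP-D3(BJ)/def2-SVP in the gas phase on the substituted carbon at nitrogen path, 1.2 kcal/mol, is lower than that on the substituted carbon at carbon path, 4.0 kcal/mol.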